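`c1cc(C2OCCO2)[n:1][c:9]([N:5]=[N+:4]=[N-:3])c1`

N1-N3 forms, and no bond breaks in the drawn structures. C9-N5 gains double-bond character in the same step. The whole change is written `c1cc(C2OCCO2)[n:1][c:9]([N:5]=[N+:4]=[N-:3])c1>>c1cc(C2OCCO2)[n:1]2[n:3][n:4][n:5][c:9]2c1`.

The reactant, `c1cc(C2OCCO2)[n:1][c:9]([N:5]=[N+:4]=[N-:3])c1`, is a pyridine that carries two groups. Its ring nitrogen is N1. On one side of N1 stands C9, which bears the azido group, a chain of three nitrogen atoms. N5 is the atom bonded to C9, N4 is the central atom with a formal positive charge, and N3 is the terminal atom with a formal negative charge. On the other side of N1 stands a ring carbon that bears a dioxolane ring. That group has five ring members, two oxygen atoms and three carbon atoms, and it is attached through the carbon atom between its two oxygen atoms. The other three carbon atoms of the pyridine ring each carry a hydrogen atom. The path from N3 back to N1 runs through N4, N5 and C9, so the new bond closes a ring.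

The product, `c1cc(C2OCCO2)[n:1]2[n:3][n:4][n:5][c:9]2c1`, is an isomer of the reactant, and it is drawn with no formal charges. Its new ring has five members, four nitrogen atoms and one carbon atom, and it is fused to the six-membered ring. Around the new ring the atoms run N1, N3, N4, N5, C9, and N1 and C9 are the two atoms shared by both rings. N1 is now bonded to C9, to N3 and to the carbon that bears the dioxolane ring. That group stays on the same carbon, unchanged, with N1 standing between this carbon and N3. The three hydrogen-bearing carbon atoms also stay in place.

40 reactions that we have computed ourselves make up a card of this reaction's class: each, as drawn, an azide-tetrazole ring closure, each with a path that joins its two ends; all of them start from a 2-azidopyridine with a group at position 6. Energies are electronic energies at ωB97M-V/def2-TZVP//B3LYP-D3(BJ)/def2-SVP in the gas phase; a barrier counts from the minimum at the reactant end of the path. The card's barriers have a median of 20.2 kcal/mol; eight of ten lie between 19.6 kcal/mol and 22.3 kcal/mol. Tried on its own members, each left out in turn, the median of the others misses the calculated barrier by 0.9 kcal/mol on the mean; 88% of these estimates lie within two kcal/mol. This reaction's own estimate, made without it, is 20.2 kcal/mol. Calculated, the barrier is 20.1 kcal/mol. Against the card's middle eight tenths this barrier lies inside the span. The estimate is 0.1 kcal/mol too high; this miss is smaller than the card's mean error, 0.9 kcal/mol. At the saddle point, N1-N3: between 1.89 Å and 1.98 Å in eight of ten of the card's reactions, 1.96 Å by the card's estimate, 1.99 Å in the calculation. As judged by how far its bonds have changed, the saddle point is early.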